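Which groups sit on the reacting atoms in `CC(=O)O/[C:8]([CH:1]=[CH2:2])=[CH:4]/[CH:7]=[C:3]=O>>CC(=O)O[C:8]1=[CH:1][CH2:2][C:3](=O)[CH:7]=[CH:4]1`? At one end of the chain you find C3, the central carbon of a ketene, doubly bonded to its oxygen and to C7; at the other end you find C2, a methylene end doubly bonded to C1. The step drawn here, read from left to right, is a six-electron ring closure of a dienylketene to a cyclohexa-2,4-dienone.

What do you have on the left? An open chain of six carbons runs C2, C1, C8, C4, C7, C3, with double and single bonds alternating along it up to the ketene. An acetoxy group sits on C8, joined through its ester oxygen, and C1, C4 and C7 carry one hydrogen each. And on the right? You have a ring of six carbons in which C3 is a ketone carbon, flanked by C7 and by C2, and C2 is a methylene carbon, flanked by C3 and C1.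

Which bond is new? C3-C2 forms and closes the ring. Does any pair of atoms come apart? No; the drawing shows new bond orders along the old chain. C3-C7 drops to a single bond, as do C4-C8 and C1-C2, while C7-C4 rises to a double bond and C8-C1 rises to a double bond.

The comparison is of electronic energies in the gas phase; a reaction energy is the difference between the reactant and the product, each at its lowest located minimum; the geometries come from B3LYP-D3(BJ)/def2-SVP and stay the same at both levels. This step's reaction energy reads -24.2 kcal/mol at M06-2X/def2-TZVP and -26.3 kcal/mol at ωB97M-V/def2-TZVP, a shift of -2.1 kcal/mol. Within the class, over 127 counted steps, the shift has its median at -2.3 kcal/mol; -3.1 kcal/mol to -1.8 kcal/mol holds eight of ten; this step is among those counted and lies inside that span. For a further step in this class, the reaction energy at ωB97M-V/def2-TZVP is estimated as the one at M06-2X/def2-TZVP less 2.3 kcal/mol, give or take 0.8 kcal/mol, as far as that span reaches from the median; such a margin covers the move from one level to the other and says nothing of the error left at the second. Applied to this step, the rule turns -24.2 kcal/mol into -26.5 kcal/mol (less 2.3 kcal/mol), against -26.3 kcal/mol at ωB97M-V/def2-TZVP, 0.2 kcal/mol away, inside the margin.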